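`FC(F)(F)/[CH:8]=[CH:1]/[CH:4]=[CH2:7].C[C:6]([N+](=O)[O-])=[CH2:3]>>C[C@@:6]1([N+](=O)[O-])[C@@H:8](C(F)(F)F)[CH:1]=[CH:4][CH2:7][CH2:3]1`

`C/[CH:8]=[CH:1]/[CH:4]=[CH2:7].C[C:6]([N+](=O)[O-])=[CH2:3]>>C[C@@H:8]1[CH:1]=[CH:4][CH2:7][CH2:3][C@@:6]1(C)[N+](=O)[O-]`

As drawn, from left to right, either reaction is a Diels-Alder reaction.

The trifluoromethyl member and the methyl member share one dienophile, an alkene whose methylene end C3 is double-bonded to C6, and C6 carries a methyl group and a nitro group. They also share a diene chain of four carbons, C7, C4, C1 and C8, with C7 as its methylene end and with double bonds at C7-C4 and C1-C8. Two new bonds form in each reaction: C7-C3 links the two methylene ends, and C8-C6 links the two substituted ends. No bond breaks outright. C7-C4, C1-C8 and C3-C6 each drop to a single bond, and C4-C1 rises to a double bond. The one group that is changed stands on C8: a trifluoromethyl group in the trifluoromethyl member, a methyl group in the methyl member. It sits directly on an atom that gains a bond. Each product has a ring of six carbons, running C6, C8, C1, C4, C7, C3, with its one double bond at C4-C1. In that ring, C6 keeps its methyl and nitro groups, the neighbouring C8 bears the changed group, and C7 and C3 are methylene groups.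

The barriers are given in electronic energy, in the gas phase; a gap is called only where it is larger than 1.0 kcal/mol; for either member a barrier is the height above the separated molecules; each structure is the one optimised at B3LYP-D3(BJ)/def2-SVP, whatever the level of its energy.

The trifluoromethyl member comes to a barrier of 10.7 kcal/mol at B3LYP-D3(BJ)/def2-SVP, the methyl member to one of 6.9 kcal/mol: the two lie 3.8 kcal/mol apart, and the methyl member has the lower barrier.

At B3LYP-D3(BJ)/def2-TZVP, the trifluoromethyl member has a barrier of 16.5 kcal/mol and the methyl member one of 11.3 kcal/mol: the two lie 5.2 kcal/mol apart, and the methyl member has the lower barrier.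

The trifluoromethyl member's barrier moves by +5.8 kcal/mol from B3LYP-D3(BJ)/def2-SVP to B3LYP-D3(BJ)/def2-TZVP, the methyl member's by +4.4 kcal/mol; the gap, the methyl member's barrier less the trifluoromethyl member's, goes from -3.8 kcal/mol to -5.2 kcal/mol: a move of 1.4 kcal/mol.

Over 3,505 counted pairs, made of 3,749 reactions of this class, the same change of level moves a barrier by 4.1 kcal/mol in the median and a pair's gap by 0.3 kcal/mol, sizes without sign; eight of ten gaps move by 0.7 kcal/mol or less; among the 2,051 pairs with a called gap at B3LYP-D3(BJ)/def2-SVP the order is the same at B3LYP-D3(BJ)/def2-TZVP for 1,809, the other way round for 2 and too close to call for 240; the count takes in this pair too.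

With a further pair of the class in view, the gap at B3LYP-D3(BJ)/def2-TZVP is estimated as the gap at B3LYP-D3(BJ)/def2-SVP, plus or minus 0.7 kcal/mol in eight cases of ten; a single barrier is another matter: its median move, 4.1 kcal/mol, is at least twice the gap's, 0.3 kcal/mol; what is counted is what the change of level does to a pair's gap, not the error of either level.

This pair's gap moves by 1.4 kcal/mol, beyond the allowance of 0.7 kcal/mol; the order of the two holds, with the methyl member the lower at B3LYP-D3(BJ)/def2-SVP as at B3LYP-D3(BJ)/def2-TZVP.

How often such an estimate holds was counted on some computed cases of the class; for further cases it may hold less often.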